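`CC[C:2](CC)([CH2:5]C(C)=O)[Se@@:9](C)=[O:6]`

Both reactions share one skeleton. C2 carries two ethyl groups, the selenium atom Se9 and the methylene carbon C5. Se9 carries a methyl group and the oxygen O6, and C5 carries H5 and a carbonyl group. Here is the reaction as drawn for the acetyl member: `CC[C:2](CC)([CH2:5]C(C)=O)[Se@@:9](C)=[O:6]>>CC[C:2](CC)=[CH:5]C(C)=O.C[Se:9][OH:6]`. H5-O6 forms, H5-C5 breaks and C2-Se9 breaks in the same step, while C5-C2 rises to a double bond and Se9-O6 drops to a single bond. The selenium fragment leaves as `C[Se]O`.

What differs is the far end of the carbonyl group on C5. In the acetyl member the carbonyl carbon bears a methyl group. In the trifluoroacetyl member, `CC[C:2](CC)([CH2:5]C(=O)C(F)(F)F)[Se@:9](C)=[O:6]`, it bears a trifluoromethyl group. C5 is an atom that loses a bond, to H5. The carbonyl carbon stands next to it, and the three fluorines sit three bonds from it. What does this one substitution do to the barrier? What differs at the transition state, and where does each reaction end?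

The barrier comes first, and energies are given in electronic energy at ωB97M-V/def2-TZVP//B3LYP-D3(BJ)/def2-SVP in the gas phase and a barrier is counted from the reactant at its lowest located minimum, unless something else is named. In the calculation, going from the trifluoroacetyl member to the acetyl member raises the barrier in electronic energy above the reactant at its lowest located minimum at ωB97M-V/def2-TZVP//B3LYP-D3(BJ)/def2-SVP in the gas phase by 4.8 kcal/mol, from 13.4 kcal/mol to 18.2 kcal/mol. For a second view, the barrier in electronic energy above the reactant at its lowest located minimum at B3LYP-D3(BJ)/def2-SVP in the gas phase for the acetyl member, 11.8 kcal/mol, is higher than that for the trifluoroacetyl member, 8.8 kcal/mol.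

Now the transition states, where by bond order is meant the Wiberg bond order in the IAO basis, by charge the IAO charge, at B3LYP-D3(BJ)/def2-SVP. The group stands on C5. The next bond to ask about is H5-C5, and then the bond that takes over H5. How do these two stand in the trifluoroacetyl member? At the transition state of the trifluoroacetyl member, H5-C5 and H5-O6 are about equally far along.

And the bond to selenium in that member? At the transition state of the trifluoroacetyl member, C2-Se9 is less advanced than H5-C5, and H5-O6 is further along than C2-Se9 at the transition state of the trifluoroacetyl member.

Several measures can be set beside each other at once across the pair: the two members are about the same in the mean share of their change in bond order that the three forming and breaking bonds have made, the charge on H5, the charge on C5, the charge on C2 and the charge on O6, all at the transition state.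

How evenly do the three bonds change in each member? The synchronicity at the transition state of the trifluoroacetyl member, 0.81, is smaller than that at the transition state of the acetyl member, 0.91.

Where does each reaction end? The reaction energy in electronic energy between the separate, relaxed molecules of the two sides at ωB97M-V/def2-TZVP//B3LYP-D3(BJ)/def2-SVP in the gas phase for the acetyl member, -1.8 kcal/mol, is higher than that for the trifluoroacetyl member, -4.3 kcal/mol.

Selenium is the atom that parts from C2. What charge does Se9 carry in each member? The charge on Se9 at the transition state of the acetyl member, 0.76 e, is more negative than that at the transition state of the trifluoroacetyl member, 0.82 e.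

Does the charge on Se9 go along with the barrier here?

In this pair the lower barrier in electronic energy above the reactant at its lowest located minimum at ωB97M-V/def2-TZVP//B3LYP-D3(BJ)/def2-SVP in the gas phase goes with the more positive charge on Se9 at the transition state.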